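`C[C@H:2]1[N:9]=[N:1][CH2:5][CH:3]=[C:7]1C1OCCO1`

A methyl group and one hydrogen on C2, a dioxolane ring on C7 through its acetal carbon, one hydrogen on C3, two hydrogens on C5, and nothing beyond the ring bonds on N1 and N9: that's what the drawing puts on the reacting atoms of `C[C@H:2]1[N:9]=[N:1][CH2:5][CH:3]=[C:7]1C1OCCO1>>C/[CH:2]=[C:7](\C1OCCO1)[CH:3]=[CH2:5].[N:9]#[N:1]`. The step drawn here, read from left to right, is a retro-Diels-Alder loss of dinitrogen from a 3,6-dihydropyridazine to a diene.

Note to self, walk the reactant properly. It is a six-membered ring, and going round it gives C2, N9, N1, C5, C3, C7, with C7 closing back onto C2. N9 and N1 are joined by a double bond. C3 and C7 are joined by the ring's one carbon-carbon double bond. C2 carries a nitrogen on one side and C7 on the other; C5 carries a nitrogen on one side and C3 on the other. C2 is the stereocentre of the reactant, drawn with a defined configuration, and C5 is a plain methylene. The dioxolane ring has no bond on the list of changes: its carbon-oxygen bonds are the same on both sides of the arrow, and so is the bond from C7 to its acetal carbon.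

Two bonds break, C2-N9 and C5-N1, and both nitrogens leave the ring as dinitrogen, with N1-N9 rising from a double to a triple bond. On the carbon side, C2-C7 rises to a double bond, C3-C5 rises to a double bond, and C7-C3 drops to a single bond. The product is an open-chain diene: C5 is now a terminal methylene, C2 bears the methyl group and one hydrogen, C7 bears the dioxolane ring, and the new double bond at C2-C7 is drawn with the methyl group on the same side as the dioxolane ring.

Electronic energies in the gas phase, barriers from the reactant at its lowest located minimum; both levels on geometries from B3LYP-D3(BJ)/def2-SVP. At B3LYP-D3(BJ)/def2-SVP this step's barrier is 9.2 kcal/mol, at B3LYP-D3(BJ)/def2-TZVP 7.6 kcal/mol: a move by -1.6 kcal/mol. Among the 326 steps of its class computed alike the median move is -1.7 kcal/mol; between -2.0 kcal/mol and -1.2 kcal/mol lie eight of ten: this step lies inside that span. The barrier at B3LYP-D3(BJ)/def2-SVP with the class's median added came within 0.5 kcal/mol of the barrier at B3LYP-D3(BJ)/def2-TZVP in eight of ten or more of these steps: allow for as much on a next step of the class. For this step the sum is 7.5 kcal/mol and the barrier at B3LYP-D3(BJ)/def2-TZVP 7.6 kcal/mol: 0.1 kcal/mol apart, within the allowance.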